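`C[C:5](=[O:6])[O:8][C@H:7](c1cccc(F)c1)[CH3:4]`

The reacting carbon C7 of this ester carries four different groups: the ester oxygen O8, a benzene ring with fluorine in the meta position, one hydrogen and the methyl carbon C4. Next to it, C4 bears three hydrogens, one of them named H4, and no other substituent. O8 is bonded in turn to the acyl carbon C5, which holds a methyl group and the carbonyl oxygen O6. The reaction as drawn is `C[C:5](=[O:6])[O:8][C@H:7](c1cccc(F)c1)[CH3:4]>>C[C:5]([OH:6])=[O:8].Fc1cccc([CH:7]=[CH2:4])c1`. The step drawn here, read from left to right, is an ester pyrolysis (syn elimination of an acid from a carboxylic or carbonic ester). The reactant is the acetate ester of a secondary benzylic alcohol, and C7 is its one stereocentre. The fluorine stands on a ring carbon separated by one further ring carbon from the carbon bonded to C7. No bond of the ring, of the fluorine or of the methyl group on C5 changes. The changes lie in the chain of atoms that runs from O6 through C5 and O8 to C7 and C4, with H4 passing between the two ends of that chain. The H4-C4 bond breaks and the H4-O6 bond forms. The C7-O8 bond breaks as well, which parts the molecule into two. The C4-C7 bond rises to a double bond, and this gives meta-fluorostyrene, with two hydrogens on C4, and with the ring and one hydrogen on C7, which is a stereocentre there no longer. The O8-C5 bond rises to a double bond and the C5-O6 bond drops to a single bond, and this gives acetic acid, with the former H4 on O6. At the saddle point the reacting atoms form a ring of six atoms: O6, H4, C4, C7, O8 and C5. The geometries come from B3LYP-D3(BJ)/def2-SVP; the barriers, electronic energies in the gas phase, count from the reactant at its lowest located minimum. 44.1 kcal/mol at B3LYP/def2-SVP, 43.8 kcal/mol at B3LYP-D3(BJ)/def2-SVP: this step's barrier moves by -0.3 kcal/mol between the two. For that change the class's median is -0.2 kcal/mol over 95 steps computed alike; eight of ten lie between -1.1 kcal/mol and +0.7 kcal/mol; this step lies inside that span. The class's median move, -0.2 kcal/mol, is small: what counts on a next step of this class computed alike is the allowance: the barrier at B3LYP/def2-SVP with the median added came within 0.9 kcal/mol of the barrier at B3LYP-D3(BJ)/def2-SVP in eight of ten or more of these steps. This step's own sum, 43.9 kcal/mol, misses its barrier at B3LYP-D3(BJ)/def2-SVP by 0.1 kcal/mol: within the allowance; with nothing added the two barriers lie 0.3 kcal/mol apart; this step is one of the 95 steps counted.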